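`O=c1o[cH:2][cH:7][cH:1][c:4]1F.CS[C:6]#[C:8]C`

What does one group on C4 do to the barrier of this ring-forming step, and to the two new bonds at its transition state? The fluoro member is drawn as `O=c1o[cH:2][cH:7][cH:1][c:4]1F.CS[C:6]#[C:8]C>>CS[C:6]1=[C:8](C)[C@:4]2(F)C(=O)O[C@H:2]1[CH:7]=[CH:1]2`. The trifluoromethyl member starts from `O=c1o[cH:2][cH:7][cH:1][c:4]1C(F)(F)F` and takes the same partner, `C[C:8]#[C:6]SC`; the two reactions differ in the group on C4 and in nothing else. That group does not sit at a distance from the reacting atoms. C4 is itself one of them: C4-C8 forms, and C2-C6 forms in the same step, with C8 and C6 being the two carbons of the triple bond. The varied group stands on an atom that gains a bond, while C2 lies across the ring from it.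

Two things are open. Does the barrier respond to the exchange at all? And at the transition state, does the change show at C4-C8, at C2-C6, or at both?

The energies here keep to one convention: energies are given in electronic energy at ωB97M-V/def2-TZVP//B3LYP-D3(BJ)/def2-SVP in the gas phase, unless something else is named, and a barrier is counted from the separated molecules. In the calculation, going from the trifluoromethyl member to the fluoro member lowers the barrier in electronic energy above the separated molecules at ωB97M-V/def2-TZVP//B3LYP-D3(BJ)/def2-SVP in the gas phase by 3.0 kcal/mol, from 22.3 kcal/mol to 19.3 kcal/mol.

Now the transition state of each member, bond by bond. The group stands on C4, and the distance from C4 to C8 is the one to read off. C4-C8 at the transition state of the trifluoromethyl member, 2.45 Å, is longer than that bond at the transition state of the fluoro member, 2.33 Å. Across the ring, C2-C6 at the transition state of the fluoro member, 2.15 Å, is longer than that bond at the transition state of the trifluoromethyl member, 2.09 Å. Within each member the two distances can be set side by side: C4-C8 at the transition state of the fluoro member, 2.33 Å, is longer than C2-C6, 2.15 Å, and C4-C8 at the transition state of the trifluoromethyl member, 2.45 Å, is longer than C2-C6, 2.09 Å.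

Distances are one measure and bond orders another; the bond orders are of Wiberg's kind, in the IAO basis, at B3LYP-D3(BJ)/def2-SVP. The transition state is early in both members. Turning to the two forming bonds, the mean share of their change in bond order that the two forming bonds have made at the transition state of the trifluoromethyl member, 33%, and that at the transition state of the fluoro member, 32%, are about the same. How evenly do they form? The synchronicity at the transition state of the fluoro member, 0.85, is larger than that at the transition state of the trifluoromethyl member, 0.79.

The products are `CS[C:6]1=[C:8](C)[C@@:4]2(F)[CH:1]=[CH:7][C@@H:2]1OC2=O` and `CS[C:6]1=[C:8](C)[C@@:4]2(C(F)(F)F)[CH:1]=[CH:7][C@@H:2]1OC2=O`, with C4 now joined to C8 and C2 to C6. For the end of the step, the reaction energy in electronic energy between the separate, relaxed molecules of the two sides at ωB97M-V/def2-TZVP//B3LYP-D3(BJ)/def2-SVP in the gas phase for the fluoro member, -41.3 kcal/mol, is lower than that for the trifluoromethyl member, -39.1 kcal/mol. At the level of the geometries the calculation has a second pair of barriers: the barrier in electronic energy above the separated molecules at B3LYP-D3(BJ)/def2-SVP in the gas phase for the fluoro member, 14.7 kcal/mol, is lower than that for the trifluoromethyl member, 17.1 kcal/mol.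

Which bond distance at the transition state goes along with the barrier in this pair? In this pair the lower barrier in electronic energy above the separated molecules at ωB97M-V/def2-TZVP//B3LYP-D3(BJ)/def2-SVP in the gas phase goes with the shorter C4-C8 distance at the transition state.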